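What sits at the reacting atoms? In `C#[C:5][CH2:6][OH:9]` you have a hydroxyl group, O9 with its hydrogen H9, on the methylene carbon C6, and C6 is bonded to C5, an alkyne carbon whose triple bond runs out to a terminal carbon with one hydrogen. In `[H]/[N:3]=[CH:8]\C` you have an imine: N3 carries one hydrogen and a double bond to C8, and C8 carries a methyl group and one hydrogen. All of this is neutral as drawn, and the products as drawn are `[O:9]=[CH2:6]` and `C#[C:5][CH:8](C)[NH2:3]`. Steps of two public data sets, computed anew, with the same pattern of forming, breaking and order-changing bonds between the same elements make up its class.

So which bonds have to change? Start with the carbon skeleton. C6-C5 breaks, and C5-C8 forms, joining the alkyne carbon to the imine carbon. Now take the hydrogen on oxygen: O9-H9 breaks and H9-N3 forms, which hands H9 from oxygen to nitrogen. What becomes of the two polar bonds? C6-O9 rises to a double bond, and C8-N3 drops to a single bond. Can you trace a closed path through these atoms? Go from C5 to C6, on to O9, H9, N3 and C8, and then back to C5. At the saddle point the reacting atoms form a ring of six atoms.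

What is new on the product side? C6 and O9 now make up formaldehyde, with C6 still bearing its two hydrogens. C8 now bears the alkynyl group and an amino group, and that amino group holds H9 beside the hydrogen N3 started with. The methyl group on C8 and the carbon-carbon triple bond stay as drawn.

On geometries from B3LYP-D3(BJ)/def2-SVP throughout: electronic energies in the gas phase, with barriers from the separated molecules. 36.3 kcal/mol at B3LYP/def2-SVP, 30.7 kcal/mol at B3LYP-D3(BJ)/def2-SVP: this step's barrier moves by -5.6 kcal/mol between the two. Of its class 130 steps are computed alike: for them that move has a median of -6.7 kcal/mol, and eight of ten lie between -8.1 kcal/mol and -5.5 kcal/mol: this step lies inside that span. For a next step of this class computed alike: add the class's median to the barrier at B3LYP/def2-SVP and allow for 1.4 kcal/mol: in eight of ten or more of these steps the sum lay that near the barrier at B3LYP-D3(BJ)/def2-SVP. On this step itself 36.3 kcal/mol with the median added gives 29.6 kcal/mol, 1.1 kcal/mol from the 30.7 kcal/mol at B3LYP-D3(BJ)/def2-SVP: within that allowance; with nothing added the two barriers lie 5.6 kcal/mol apart; this step is itself among the 130 steps counted.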